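Question: for the step `C(#N)c1cnc(C(=O)N(C[CH:3]=[CH2:6])c2ccc(c([c:7]2)[C@@]2([C@@H]3[C@H](OC(=N2)N)C3)C#C)F)cc1>>C1(O[C@H]2[C@H](C2)[C@](C#C)(N=1)c1c(ccc2[c:7]1[C@@H:3]([CH2:6])CN2C(c1ccc(cn1)C#N)=O)F)N`, which bonds change, what do they look like at the saddle point, and how large is the barrier?

Answer: C3-C7 has to form, and C3-C6 falls to a single bond. As drawn, the step is a closure of a five-membered ring by an aryl radical on an allyl group.

In the reactant, C7 is the ring carbon that carries the unpaired electron. One of its ring neighbours bears the amide nitrogen, and the other bears the quaternary carbon with the ethynyl group. Fluorine stands on the ring carbon next to that second neighbour. The amide nitrogen also bears the allyl group, whose methylene group is attached to C3, and the carbonyl group that links it to the pyridine ring with its cyano group. C6 is the terminal carbon of the allyl group. In the product, C6 is a methylene carbon with the unpaired electron, attached to C3 outside the new ring, and C3 is a new stereocentre.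

How close are C3 and C7 in the transition structure, and how far has C3-C6 stretched there? The optimised structures have C3-C7 at 2.26 Å at the saddle and C3-C7 at 1.54 Å at the product end of the path. The other bond shows a C3-C6 separation of 1.32 Å at the start of the path, then C3-C6 at 1.35 Å in the transition state and C3-C6 at 1.49 Å at the path's end.

How high is the barrier to closing this ring? For the energies, values are gas-phase electronic energy, measured from the path's first minimum. A neural network potential named OrbMol v2 yielded energies and structures. The step has a barrier that comes to 2.9 kcal/mol. A single starting conformer underlies the barrier.

Where does the step finish in energy? The calculation closes it with a reaction energy of -29.1 kcal/mol between the path's two minima. The potential approximates ωB97M-V with def2-TZVPD.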